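`C[C:3]#[N+:8][N-:7][C:9](C1OCCO1)=[CH2:4]`

The bond to be made, C3-C4, and the bonds that change their order are read off the labelled reaction `C[C:3]#[N+:8][N-:7][C:9](C1OCCO1)=[CH2:4]>>C[C:3]1=[N:8][N:7]=[C:9](C2OCCO2)[CH2:4]1`. The step drawn here, read from left to right, is a 1,5-electrocyclisation of an N-vinyl nitrile imine. The reactant `[CH2:4]=[C:9]([N-:7][N+:8]#[C:3]C)C1OCCO1` is an open chain running C3, N8, N7, C9, C4. C3 carries a methyl group and is triply bonded to N8, which bears a formal positive charge. N8 is singly bonded to N7, which bears a formal negative charge, and N7 is singly bonded to C9. Besides N7, C9 carries a dioxolane, a saturated five-membered ring with two oxygen atoms, attached through the ring carbon that stands between those oxygens. C9 is also doubly bonded to C4, the terminal methylene carbon of the chain, which carries two hydrogens and no other substituent. The two ends of the chain, C3 and C4, are the atoms that meet: C3-C4 forms. No bond breaks as drawn. At the other end of the old triple bond, C3-N8 drops to a double bond. N7-C9 rises to a double bond, and C9-C4 drops to a single bond. N7-N8 is drawn as a single bond on both sides of the arrow. The product `C[C:3]1=[N:8][N:7]=[C:9](C2OCCO2)[CH2:4]1` contains a new five-membered ring of carbon and nitrogen atoms, and its two nitrogens stand next to each other. The formal charges of N7 and N8 are gone, and C4 is now a ring methylene group between C3 and C9. Gas phase, electronic energies, barriers from the reactant at its lowest located minimum; the geometries come from B3LYP-D3(BJ)/def2-SVP. This step's barrier reads 18.4 kcal/mol at B3LYP-D3(BJ)/def2-SVP and 17.2 kcal/mol at B3LYP-D3(BJ)/def2-TZVP, a move by -1.2 kcal/mol. Of its class 99 steps are computed alike: for them that move has a median of -1.2 kcal/mol, and eight of ten lie between -1.5 kcal/mol and -0.8 kcal/mol: this step lies inside that span. Add the class's median to a barrier at B3LYP-D3(BJ)/def2-SVP: in eight of ten or more of these steps the sum lay within 0.4 kcal/mol of the barrier at B3LYP-D3(BJ)/def2-TZVP; on a next step of the class allow for as much. On this step itself 18.4 kcal/mol with the median added gives 17.2 kcal/mol, 0.0 kcal/mol from the 17.2 kcal/mol at B3LYP-D3(BJ)/def2-TZVP: within that allowance; taken as it is, the barrier at B3LYP-D3(BJ)/def2-SVP misses that at B3LYP-D3(BJ)/def2-TZVP by 1.2 kcal/mol; this step is itself among the 99 steps counted.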